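Let me start with the drawings. The two azides are `C=C[N:3]=[N+:7]=[N-:8]` and `C[N:3]=[N+:7]=[N-:8]`, and the partner in both cases is `[CH2:5]=[C:6](C)[N+](=O)[O-]`. I call the azide nitrogens N3, N7 and N8, with N3 the one that carries the group. On the alkene, C5 is the methylene end, and C6 holds a methyl group and the nitro group. N3-C6 forms. N8-C5 forms. C6-C5 drops to a single bond, and so does N3-N7. The product ring has five atoms: N3, N7, N8, C5 and C6.

One thing differs: a vinyl group in one member, a methyl group in the other. It sits directly on N3, an atom that gains a bond.

What would that group do to the barrier? The forecaster reasoned that the nitro partner would draw electrons from the azide. It reasoned that partial positive charge would gather around N3. It reasoned that a group on N3 able to take up that charge would bring the barrier down. The forecaster thought a methyl group could do this only weakly. It argued that a vinyl group could spread the charge over two more carbons. It expected the vinyl group to lift the highest occupied orbital of the azide toward the empty orbital of the partner. The forecaster judged that the costs of the vinyl group would be small. The forecaster concluded that the vinyl member would have the lower barrier. It guessed a figure for the gap as well.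

Now the barriers. The level is ωB97M-V/def2-TZVP//B3LYP-D3(BJ)/def2-SVP in the gas phase and the energies are given in electronic energy, unless something else is named; a barrier is counted from the separated molecules. The blind forecast that the vinyl member would have the lower barrier does not hold: the barrier in electronic energy above the separated molecules at ωB97M-V/def2-TZVP//B3LYP-D3(BJ)/def2-SVP in the gas phase for the methyl member, 16.2 kcal/mol, is lower than that for the vinyl member, 18.6 kcal/mol. The blind forecast of 2.0 kcal/mol for the gap by which the vinyl member would lie below the other, both barriers taken in electronic energy above the separated molecules at ωB97M-V/def2-TZVP//B3LYP-D3(BJ)/def2-SVP in the gas phase, came out 4.4 kcal/mol too large.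

I fix the difference in one line, vinyl member against methyl member. The barrier in electronic energy above the separated molecules at ωB97M-V/def2-TZVP//B3LYP-D3(BJ)/def2-SVP in the gas phase of the vinyl member lies 2.4 kcal/mol above that of the methyl member.

Next, the transition states. N3 carries the change. The bond to watch is N3-C6, and beside it stands N8-C5. I begin with the methyl member: N3-C6 at the transition state of the methyl member, 2.16 Å, is longer than N8-C5, 2.03 Å. Now the vinyl member: N8-C5 at the transition state of the vinyl member, 2.03 Å, is shorter than N3-C6, 2.17 Å.

I also want the progress of the bonds in each member. The bond orders are of Wiberg's kind, in the IAO basis, at B3LYP-D3(BJ)/def2-SVP. The two members are about the same in the N3-C6 distance, the N8-C5 distance, the mean share of their change in bond order that the two forming bonds have made and the synchronicity, all at the transition state.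

Where on the path do these saddle points sit? The transition state is early in both members.

Where does the step end? Each member closes to its ring, `C=CN1N=NC[C@@]1(C)[N+](=O)[O-]` for vinyl and `CN1N=NC[C@]1(C)[N+](=O)[O-]` for methyl. The reaction energy in electronic energy between the separate, relaxed molecules of the two sides at ωB97M-V/def2-TZVP//B3LYP-D3(BJ)/def2-SVP in the gas phase for the vinyl member, -31.8 kcal/mol, is higher than that for the methyl member, -32.9 kcal/mol.

One last look at the barriers. The barrier in electronic energy above the separated molecules at B3LYP-D3(BJ)/def2-SVP in the gas phase for the methyl member, 10.3 kcal/mol, is lower than that for the vinyl member, 12.3 kcal/mol.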